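The forecaster saw the drawn ring `C[n:3]1[n:2][n:5][c:4](-c2ccc(Cl)cc2)[n:8]1` and the two products, `C[N-:3][N+:8]#[C:4]c1ccc(Cl)cc1` and `[N:2]#[N:5]`, with the bonds that change marked and the level and the medium named. No number from any calculation reached it. The ring has five atoms: N3, N2, N5, C4 and N8. N3 carries the methyl group and C4 carries the chlorophenyl group. C4-N5 and N3-N2 break, so N2 and N5 leave as dinitrogen, while N3, N8 and C4 stay joined in a chain. The drawing leaves three things open: the height of the climb, the stretch of the two breaking bonds at the transition state, and the place of that point along the path.

From these structures one would expect a hard step. The forecaster reasoned that the barrier would be paid for by opening the ring and by making a high-energy dipole. It reasoned that rings of this kind would need strong heating to lose dinitrogen.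

For the transition state, the forecaster expected a fairly advanced structure short of full dissociation. It reasoned that C4 would want to shed N5 as it picked up triple-bond character toward N8. C4-N5 was expected to be the more stretched of the two. The forecaster expected N3-N2 to stretch a bit less, with N3 giving up a neighbour as the triple bond formed between N2 and N5. The forecaster reasoned that the stable dinitrogen fragment would carry the structure along the path. It judged that the ring would have largely opened by then and that N2-N5 would have contracted already. It concluded that the transition state would be late.

The height of the climb comes next. The level is ωB97M-V/def2-TZVP//B3LYP-D3(BJ)/def2-SVP in the gas phase and the energies are given in electronic energy, unless something else is named; a barrier is counted from the minimum at the reactant end of the path. For this ring opening the calculation gives a barrier in electronic energy above the minimum at the reactant end of the path at ωB97M-V/def2-TZVP//B3LYP-D3(BJ)/def2-SVP in the gas phase that comes to 52.3 kcal/mol. The blind forecast of 42.0 kcal/mol for the barrier in electronic energy above the minimum at the reactant end of the path at ωB97M-V/def2-TZVP//B3LYP-D3(BJ)/def2-SVP in the gas phase was 10.3 kcal/mol too low. The step as a whole comes with a reaction energy of 27.3 kcal/mol in electronic energy between the minima at the two ends of the path at ωB97M-V/def2-TZVP//B3LYP-D3(BJ)/def2-SVP in the gas phase. The saddle point on this path has a single imaginary frequency of 410i cm-1, and the path runs in one stage.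

Now the carbon-nitrogen bond that breaks. The optimised ring has C4-N5 measuring 1.36 Å at the reactant end of the path. The saddle point has C4-N5 measuring 1.83 Å at the transition state. The forecast of 2.00 Å for C4-N5 was 0.17 Å too long.

The nitrogen-nitrogen bond on the methyl side is the next one to look at. Here the ring starts with N3-N2 measuring 1.33 Å at the reactant end of the path. The computed saddle point has N3-N2 measuring 2.15 Å at the transition state. The forecast of 1.85 Å for N3-N2 was 0.30 Å too short.

Lengths are one measure of a breaking bond, and electron counts give another. Bond orders are Wiberg bond orders in the IAO basis and charges are IAO charges, at B3LYP-D3(BJ)/def2-SVP. Among the charges, the methylated nitrogen shows 0.15 e on N3 at the reactant end of the path against -0.17 e on N3 at the transition state. One of the departing nitrogens shows -0.22 e on N5 at the reactant end of the path against -0.07 e on N5 at the transition state.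

How far have the bonds come at the saddle point? The two that break carry a C4-N5 bond order of 0.50 and an N3-N2 bond order of 0.33. The two that stay carry a C4-N8 bond order of 1.85 and an N2-N5 bond order of 2.52. C4-N5 has made 63% of its change in bond order, and N3-N2 has made 75% of its change in bond order. On average the two breaking bonds stand at 69% of their change in bond order. The blind forecast that the transition state would be late holds: the saddle point is late.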